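`CC(=O)[N-:9][N+:7](C)=[CH2:6].NC(=O)[CH:3]=[CH2:4]`

Two bonds have to be made, C6-C3 and N9-C4, and no bond is broken outright. The labelled reaction is `CC(=O)[N-:9][N+:7](C)=[CH2:6].NC(=O)[CH:3]=[CH2:4]>>CC(=O)[N:9]1[N:7](C)[CH2:6][C@H:3](C(N)=O)[CH2:4]1`. In `CC(=O)[N-:9][N+:7](C)=[CH2:6]` the methylene carbon C6 is drawn with a double bond to the positively charged N7, which carries a methyl group and is joined to the negatively charged N9; N9 bears the acetyl group. In `NC(=O)[CH:3]=[CH2:4]` the carbon C3 holds the primary amide group and C4 is the terminal methylene carbon. C6-N7 drops to a single bond and C3-C4 drops to a single bond. The three atoms C6, N7 and N9 of one molecule and the two atoms C3 and C4 of the other close a ring, so the product `CC(=O)[N:9]1[CH2:4][C@@H:3](C(N)=O)[CH2:6][N:7]1C` is a saturated ring of five members with two adjacent nitrogen atoms, and C3 becomes a stereocentre that still carries the amide group. The transition state located for this addition is the exo one, with the amide-bearing alkene s-trans.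

The saddle point and the minima on both sides were optimised at B3LYP-D3(BJ)/def2-SVP, and every other level named below is a single point on those structures. How high is the barrier at the level of the geometries, and what do the other levels give for it? What part of the number belongs to the dispersion term? A convention comes before any energy: unless something else is named, an energy here is an electronic energy at B3LYP-D3(BJ)/def2-SVP in the gas phase, and a barrier is counted from the separated molecules. With the geometries' own level, the approach of the two molecules meets a barrier of 0.3 kcal/mol in electronic energy above the separated molecules at B3LYP-D3(BJ)/def2-SVP in the gas phase, and ring closure ends at a reaction energy in electronic energy between the separate, relaxed molecules of the two sides at B3LYP-D3(BJ)/def2-SVP in the gas phase that comes to -48.7 kcal/mol. The same level stripped of its dispersion term yields a barrier of 10.7 kcal/mol in electronic energy above the separated molecules at B3LYP/def2-SVP//B3LYP-D3(BJ)/def2-SVP in the gas phase. Stated as a shift, at B3LYP-D3(BJ)/def2-SVP, in electronic energy, the D3(BJ) dispersion term lowers the barrier, counted from the separated molecules, by 10.4 kcal/mol. The reaction as a whole then has a reaction energy in electronic energy between the separate, relaxed molecules of the two sides at B3LYP/def2-SVP//B3LYP-D3(BJ)/def2-SVP in the gas phase that comes to -39.3 kcal/mol. Next in the series, the calculation finds a barrier of 3.9 kcal/mol in electronic energy above the separated molecules at M06-2X/6-311+G(d,p)//B3LYP-D3(BJ)/def2-SVP in the gas phase. As for the shift, set against B3LYP-D3(BJ)/def2-SVP, M06-2X/6-311+G(d,p)//B3LYP-D3(BJ)/def2-SVP raises the barrier, counted from the separated molecules, by 3.6 kcal/mol, both in electronic energy in the gas phase. Product formation here corresponds to a reaction energy in electronic energy between the separate, relaxed molecules of the two sides at M06-2X/6-311+G(d,p)//B3LYP-D3(BJ)/def2-SVP in the gas phase that comes to -50.5 kcal/mol. The remaining level returns a barrier of 5.1 kcal/mol in electronic energy above the separated molecules at ωB97X-D/6-311+G(d,p)//B3LYP-D3(BJ)/def2-SVP in the gas phase. For the whole reaction it has a reaction energy in electronic energy between the separate, relaxed molecules of the two sides at ωB97X-D/6-311+G(d,p)//B3LYP-D3(BJ)/def2-SVP in the gas phase that comes to -51.2 kcal/mol. In the barrier, set against B3LYP-D3(BJ)/def2-SVP, ωB97X-D/6-311+G(d,p)//B3LYP-D3(BJ)/def2-SVP raises the barrier, counted from the separated molecules, by 4.8 kcal/mol, both in electronic energy in the gas phase.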